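`C[C:7]1(C)[O:9][CH:8]=[C:6]1C1CCC1`

The bonds to make and break here all lie among C6, C7, C8 and O9: they are O9-C7, O9-C8, C6-C7 and C8-C6, in `C[C:7]1(C)[O:9][CH:8]=[C:6]1C1CCC1>>C[C:7](C)=[C:6](C1CCC1)[CH:8]=[O:9]`. The step drawn here, read from left to right, is a four-electron ring opening of a 2H-oxete. On the left stands a four-membered ring of C7, O9, C8 and C6, with a double bond between C8 and C6. C7 carries two methyl groups, C6 carries a cyclobutyl group, and C8 carries one hydrogen. On the right stands an aldehyde, with C8 as its carbonyl carbon and O9 as its carbonyl oxygen. O9-C7 breaks, and no new bond forms between atoms that were apart. O9-C8 rises to a double bond. C6-C7 rises to a double bond. C8-C6 drops to a single bond. The four atoms now lie in an open chain, C7, C6, C8, O9. The new alkene has no hydrogen on either of its carbons, and C6 bears the aldehyde group. All barriers rest on electronic energies from B3LYP-D3(BJ)/def2-SVP; a barrier is counted from the reactant at its lowest located minimum; every structure stays as optimised in the gas phase; a solvent model changes the energy alone. For this step the calculation gives a barrier of 26.4 kcal/mol in the gas phase and of 24.2 kcal/mol in a conductor-like polarizable continuum model of acetonitrile: a change of -2.2 kcal/mol. Among the steps counted for the class, 318 in all, the median of the shifts is -1.7 kcal/mol, and -2.4 kcal/mol to -0.8 kcal/mol is the span of eight in ten; this step belongs to those counted and lies within that span. When a further step of the class is taken up, the estimate of the barrier in the conductor-like model of acetonitrile is the value in the gas phase less 1.7 kcal/mol; that estimate has a margin of 0.9 kcal/mol (so far does the span reach from its median); the margin takes up the spread of the shift: how near a continuum model comes to a real solvent is another matter; the margin of this class is larger than half of its median shift (0.9 kcal/mol against 1.7 kcal/mol): in eight of ten counted steps the barrier shifts the same way, by -2.4 kcal/mol at one end and -0.8 kcal/mol at the other. This step's barrier by the rule is 26.4 kcal/mol less 1.7 kcal/mol, which is 24.7 kcal/mol, beside 24.2 kcal/mol computed in the conductor-like model of acetonitrile, a distance of 0.5 kcal/mol, inside the margin; with nothing taken off the gap would be 2.2 kcal/mol.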